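Which bonds have to be made and broken in `[N-:7]=[N+:3]=[O:5].CC(=O)[C:9]#[C:1][Si](C)(C)C>>CC(=O)[c:9]1[o:5][n:3][n:7][c:1]1[Si](C)(C)C`?

As drawn, from left to right, this step is a 1,3-dipolar cycloaddition of nitrous oxide to an alkyne.

Two bonds have to be made, O5-C9 and N7-C1, and no bond has to break outright. Start with the two molecules on the left side. Nitrous oxide is a chain of three atoms, N7, N3 and O5, with N3 in the middle; it is drawn with a formal negative charge on N7, a formal positive charge on N3, and a double bond on each side of N3. O5 and N7 are the ends that bond, while N3 takes on no new partner. The other molecule is an alkyne whose triple bond runs between C9 and C1. C9 carries an acetyl group, and C1 carries a trimethylsilyl group, attached through silicon. On the right side stands one neutral molecule, an oxadiazole with a ring of five atoms, running O5, N3, N7, C1, C9. The ring consists of the three atoms of nitrous oxide and the two alkyne carbons. In a drawing with localised bonds, O5-N3 drops to a single bond, and the triple bond C9-C1 becomes the ring's carbon-carbon double bond. The formal charges on N7 and N3 are gone from the product.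

For both reaction energies the reactant side's energy is taken off the product side's: a difference between the separate, relaxed molecules of the two sides; geometries, harmonic frequencies and energies are all computed at B3LYP-D3(BJ)/def2-SVP in the gas phase; in this class two molecules become one. The electronic reaction energy of this step, -42.2 kcal/mol, becomes -39.2 kcal/mol with zero-point energy: the correction amounts to +3.0 kcal/mol. Zero-point energy is what vibrations hold even at absolute zero; where two molecules join, part of their translation and rotation turns into new vibrations, which add to the product side's zero-point energy. Class aside, over 22,029 computed steps in which two molecules become one, none larger than 28 non-hydrogen atoms, the median of the corrections is +4.5 kcal/mol and four in five fall between +3.4 kcal/mol and +5.6 kcal/mol; for a similar step of a class not counted here: add 4.5 kcal/mol to its electronic reaction energy; margin 1.1 kcal/mol. That count is mostly of cycloadditions, though, and a whole class of any kind can lie outside its margin. For the 56 steps counted in this class alone the correction has a median of +3.5 kcal/mol and spans +3.2 kcal/mol to +3.9 kcal/mol in four cases of five; the step told here stands under that range. With the class known, add 3.5 kcal/mol to a further step's electronic reaction energy to get the one with zero-point energy, with a margin of 0.4 kcal/mol, as far as that range reaches from the median; neither margin says how accurate a reaction energy is at this level: each measures the spread of the correction. The coarser rule, worked on this step, gives -37.7 kcal/mol where the calculation has -39.2 kcal/mol: 1.5 kcal/mol apart, outside the coarser rule's margin of 1.1 kcal/mol. The class's rule, worked likewise: -42.2 kcal/mol plus 3.5 kcal/mol gives -38.7 kcal/mol, 0.5 kcal/mol from the computed -39.2 kcal/mol, outside the class's margin of 0.4 kcal/mol; the nearer estimate is the class's.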